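`C[C:7]1=[C:3]([CH2:4]C)C1.N[C:6]#[N:2]`

Student: How high is the barrier of this step, and how does the answer depend on the level named beside it?

Tutor: Begin with the bonds. C7-C6 forms and N2-H4 forms, while C4-H4 breaks. The two molecules are `C[C:7]1=[C:3]([CH2:4]C)C1`, a three-membered ring with a double bond between C7 and C3, and `N[C:6]#[N:2]`, whose cyano group holds C6 and N2. The ethyl group on C3 supplies C4 and the hydrogen H4. In the product `C[C:7]1(/[C:6](N)=[N:2]\[H])C/[C:3]1=[CH:4]/C`, C7 carries the new carbon substituent and N2 carries the former H4. Along the way C7-C3 drops to a single bond, C3-C4 rises to a double bond, and the triple bond C6-N2 drops to a double bond. At the saddle point the reacting atoms H4, C4, C3, C7, C6 and N2 form a ring of six atoms.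

The saddle point and the minima on both sides were optimised at B3LYP-D3(BJ)/def2-SVP; each other level is a single point on those geometries. What does each level give for the barrier, and by how much does it differ from the value at the geometry's own level?

A word on convention: energies are given in electronic energy at B3LYP-D3(BJ)/def2-SVP in the gas phase, unless something else is named, and a barrier is counted from the separated molecules. For the climb to the saddle point, on the geometries optimised at B3LYP-D3(BJ)/def2-SVP, the saddle point's and those of the minima on both sides, the barrier in electronic energy above the separated molecules in the gas phase comes to 24.6 kcal/mol at B3LYP-D3(BJ)/def2-SVP, 33.7 kcal/mol at M06-2X/def2-TZVP and 33.8 kcal/mol at ωB97M-V/def2-TZVP.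

Now the differences, taken in the same order of levels. For the one, set against B3LYP-D3(BJ)/def2-SVP, M06-2X/def2-TZVP//B3LYP-D3(BJ)/def2-SVP raises the barrier, counted from the separated molecules, by 9.1 kcal/mol, both in electronic energy in the gas phase. For the other, set against B3LYP-D3(BJ)/def2-SVP, ωB97M-V/def2-TZVP//B3LYP-D3(BJ)/def2-SVP raises the barrier, counted from the separated molecules, by 9.2 kcal/mol, both in electronic energy in the gas phase.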